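The first reaction, as drawn: `[O:3]=[CH2:7].NO[NH:6][CH3:5]>>NO[NH:6][CH2:7][O:3][CH3:5]`. The second reaction, as drawn: `O/[N:12]=[N:9]\[CH3:2].C[CH:10]=[CH2:4]>>[H]/[O+]=[N:12]/[N:9]([CH:10](C)[CH3:4])[CH2-:2]`. Question for later me: which barrier stands higher, that of formaldehyde taking the methyl group off the nitrogen-oxygen chain or that of the hydroxyl-bearing nitrogen-nitrogen compound handing a hydrogen to propene, and how does the gap between them differ from electronic energy to free energy?

Take the first reaction atom by atom. Formaldehyde sits on the left: O3 is double-bonded to C7, and C7 carries its hydrogens and nothing else. Next to it is an open chain. The methyl carbon C5 sits on N6, N6 has a hydrogen of its own, N6 is bonded to an oxygen, and that oxygen is bonded to an amino group. Four bonds change, and I want them by name. C7-N6 forms. C5-O3 forms. C5-N6 breaks. C7-O3 drops to a single bond. Read that as a swap: the methyl group leaves N6 and lands on O3, and C7 takes up the free place on N6. At the computed saddle point the reacting atoms form a ring of four atoms. Now the product: N6 carries C7, C7 carries O3, and O3 carries the methyl group, so a methoxy group hangs on a methylene carbon. The carbonyl group of the start is gone. The hydrogens stay where they were drawn: one on N6, the others on C7, on C5 and on the amino group at the tail of the chain. The oxygen beside N6 keeps both its bonds.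

The second reaction starts from a nitrogen-nitrogen double bond, N12-N9. N9 bears a methyl group, whose carbon is C2, and N12 bears a hydroxyl group. Beside it stands propene, with its double bond between C10 and C4. C10 also carries the methyl group of propene, and C4 is the terminal methylene carbon. Hydrogen H2 starts on C2 and ends on C4. So C2-H2 breaks and H2-C4 forms. N9-C10 forms as well. C10-C4 drops to a single bond, and N12-N9 drops to a single bond. In the product N9 holds three neighbours: C2, N12 and C10. C10 has become the centre of an isopropyl group, with C4 now a methyl group of its own. C2 is drawn as a methylene end with a negative formal charge. The oxygen keeps its hydrogen, is drawn with a double bond to N12 and carries a positive formal charge. At the saddle point five of the six named atoms form a ring, and a bond that changes lies outside it.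

Alike on the page: each drawing joins a nitrogen to a carbon that starts in a double bond, and each moves something from one atom to another, a methyl group in the first reaction and a hydrogen in the second. Different on the page: the first reaction loses one double bond, the carbon-oxygen one. The second loses two, the nitrogen-nitrogen one and the carbon-carbon one, and a nitrogen-oxygen double bond appears in their place. The first product is drawn neutral, while the second carries a plus on oxygen and a minus on carbon. Formaldehyde brings an oxygen to the reacting atoms, and propene brings only carbon.

Put next to each other on the page, one or more of the bonds that form or break in the second reaction end at a hydrogen atom, in the first reaction none does; both start from two molecules and end as one; the two are paired because their electronic barriers lie within 5.0 kcal/mol, their heavy atoms within three, they share no molecule and are not of one class.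

Each barrier is counted from the separated molecules; all stand at ωB97M-V/def2-TZVP on geometries from B3LYP-D3(BJ)/def2-SVP in the gas phase. Temperature 298.15 K; zero-point and thermal terms from a frequency calculation at B3LYP-D3(BJ)/def2-SVP.

For the first reaction, in kcal/mol: 60.8 in electronic energy, 62.4 with zero-point energy, 61.4 as an enthalpy, 73.0 as a free energy (harmonic, 1 atm), 71.3 as a free energy (low modes after Grimme, 1 M). From electronic energy to free energy, the second reaction's barrier in kcal/mol reads 56.1 (electronic energy), 54.6 (zero-point energy added), 53.9 (enthalpy), 66.5 (free energy, harmonic, 1 atm), 64.9 (free energy, low modes after Grimme, 1 M).

At 298.15 K a move of the standard state from 1 atm to 1 M takes 1.9 kcal/mol (RT ln 24.46) off both free-energy barriers: two molecules become one saddle point in each reaction. The low modes' treatment after Grimme moves the first reaction's barrier by +0.2 and the second's by +0.3 kcal/mol in the last step, apart from the standard state.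

In electronic energy the first reaction's barrier is the higher by 4.7 kcal/mol, in free energy (low modes after Grimme, 1 M) by 6.4 kcal/mol: the gap has grown by 1.7 kcal/mol. Zero-point energy gives +3.1, the step to enthalpy -0.3, the step to free energy -1.0 and the last step -0.1 kcal/mol to the first reaction's barrier less the second's; a plus raises the first reaction's barrier against the second's. Of the four steps zero-point energy moves the gap most; in 57 of every 100 pairs of this kind (a hydrogen at the changing bonds in one reaction alone; both from two molecules to one) chosen as this one is, computed alike, in which one step leads at all, the same step leads; zero-point energy and the step to free energy pull against each other. With zero-point energy the second reaction's barrier changes by -1.5 and the first reaction's by +1.6 kcal/mol: the lower step is the second reaction's.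

The bond that breaks at C2, C2-H2, sits in the methyl group on N9. Before anything changes the first reaction has eight bonds to hydrogen as drawn, the second ten. The first reaction has eight modes above 2,500 cm-1 in the two separate molecules and eight at the saddle point; the second has ten and nine; in both the first count equals the number of bonds to hydrogen atoms; in the second reaction one bond to hydrogen breaks, C2-H2, and one such mode is missing at the saddle point; in the first reaction none breaks and none is missing. The first reaction's zero-point step has +0.4 from the modes above 2,500 cm-1 and +1.2 kcal/mol from all other modes together, the second's -4.4 and +2.9 kcal/mol: the part of the modes above 2,500 cm-1 is the lower in the second reaction. The zero-point step is the lower where a hydrogen is among the atoms whose bonds form or break, as in 67 of 100 pairs of this kind; here every pair of the kind is counted, whichever step leads, and only the two zero-point steps are compared. In the second reaction one stretch of a bond to hydrogen, a mode above 2,500 cm-1, is there in the two separate molecules and not at the saddle point: that of the bond that breaks; its zero-point energy comes off the barrier; all other modes together close again 1.7 kcal/mol of the gap of 4.8 kcal/mol that the modes above 2,500 cm-1 put between the two zero-point steps.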